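Read the two partners as drawn. The diene `[CH2:5]=[CH:1][CH:9]=[CH2:4]` is bare: its methylene ends C5 and C4 carry only hydrogens. The other partner, `O=C1C=CC(=O)[C:2](F)=[CH:6]1`, is a six-membered ring with two carbonyl groups, and the double bond that reacts lies between them. C2 of that bond bears the fluorine and sits next to one carbonyl carbon. C6 bears a hydrogen and sits next to the other carbonyl carbon. C5-C2 forms and C4-C6 forms, which gives `O=C1C=CC(=O)[C@:2]2(F)[CH2:5][CH:1]=[CH:9][CH2:4][C@H:6]12`, a second six-membered ring fused to the old one. C1-C9 rises to a double bond, while C5-C1, C9-C4 and C2-C6 drop to single bonds. In the product C2 has four non-hydrogen neighbours, one of them the fluorine. The reacting atoms make a ring of six at the endo saddle point.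

The forecaster reasoned that the two carbonyl groups pull electron density from the reacting double bond, so that the climb should be easy for a cycloaddition. It thought the fluorine and the lost conjugation within the ring would add a little to that climb. For the reaction energy, the forecaster argued that trading two pi bonds for two sigma bonds should release a good deal of energy. It expected the lost cross conjugation and the fluorinated ring-fusion carbon to take something away from that release.

To fix the convention, energies are given in electronic energy at ωB97M-V/def2-TZVP//B3LYP-D3(BJ)/def2-SVP in the gas phase, unless something else is named, and a barrier is counted from the separated molecules. The saddle point stands at a 15.2 kcal/mol barrier in electronic energy above the separated molecules at ωB97M-V/def2-TZVP//B3LYP-D3(BJ)/def2-SVP in the gas phase. The blind forecast of 15.0 kcal/mol for the barrier in electronic energy above the separated molecules at ωB97M-V/def2-TZVP//B3LYP-D3(BJ)/def2-SVP in the gas phase was 0.2 kcal/mol too low, which counts as a hit. On the energy of the whole step, the blind forecast of -34.0 kcal/mol for the reaction energy in electronic energy between the separate, relaxed molecules of the two sides at ωB97M-V/def2-TZVP//B3LYP-D3(BJ)/def2-SVP in the gas phase was 12.2 kcal/mol too high.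

Now the same saddle point in other kinds of energy. As a start, going from electronic energy to electronic energy with zero-point energy at B3LYP-D3(BJ)/def2-SVP in the gas phase raises the barrier, counted from the separated molecules, by 1.8 kcal/mol. Next, going from electronic energy to enthalpy at B3LYP-D3(BJ)/def2-SVP in the gas phase moves the barrier, counted from the separated molecules, by 0.9 kcal/mol, which counts as about the same. With the harmonic free energy the calculation arrives at a 30.1 kcal/mol barrier in free energy (harmonic, 1 atm) above the separated molecules at ωB97M-V/def2-TZVP//B3LYP-D3(BJ)/def2-SVP in the gas phase. Treating the low modes differently leads to a 30.4 kcal/mol barrier in free energy (low modes after Grimme, 1 atm) above the separated molecules at ωB97M-V/def2-TZVP//B3LYP-D3(BJ)/def2-SVP in the gas phase. The standard state of a free energy for dissolved species is a fixed molar concentration of each species and not a fixed gas pressure. In that state the climb is a 28.5 kcal/mol barrier in free energy (low modes after Grimme, 1 M) above the separated molecules at ωB97M-V/def2-TZVP//B3LYP-D3(BJ)/def2-SVP in the gas phase.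

Last comes the choice of method on fixed geometries: keeping the structures of the saddle point and of the minima on both sides as B3LYP-D3(BJ)/def2-SVP gave them, the barrier in electronic energy above the separated molecules in the gas phase is 8.7 kcal/mol at B3LYP-D3(BJ)/def2-SVP, 11.6 kcal/mol at M06-2X/6-311+G(d,p), 14.1 kcal/mol at M06-2X/def2-TZVP, 12.8 kcal/mol at ωB97X-D/def2-SVP and 15.2 kcal/mol at ωB97M-V/def2-TZVP.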